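`[CH2:6]=[N+:9]=[N-:7].COC(=O)CN1C(=O)[CH:8]=[CH:4]C1=O`

As drawn, both reactions add the same dipole, `C=[N+]=[N-]`, across the carbon-carbon double bond of a cyclic imide. C4 and C8 each carry one hydrogen, and each is bonded to a carbonyl carbon. The two carbonyl groups meet at the ring nitrogen, and that nitrogen bears the one group that is changed: (methoxycarbonyl)methyl in `COC(=O)CN1C(=O)C=CC1=O`, isopropyl in `CC(C)N1C(=O)C=CC1=O`. The change therefore sits further off, neither on an atom that gains or loses a bond nor next to one. The step itself is the same in both members, here with the first member's labels: `[CH2:6]=[N+:9]=[N-:7].COC(=O)CN1C(=O)[CH:8]=[CH:4]C1=O>>COC(=O)CN1C(=O)[C@@H:8]2[CH2:6][N:9]=[N:7][C@@H:4]2C1=O`. The methylene end C6 bonds to C8 and the terminal nitrogen N7 bonds to C4. C6-C8 and N7-C4 form in one reaction step, and C8-C4 and C6-N9 each drop to a single bond. The product carries a new five-membered ring fused to the imide ring.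

From the structures one would expect the dipole to act as a nucleophile toward an electron-poor double bond. The forecaster reasoned that the barrier would depend on how low the acceptor orbital of that double bond lay. An isopropyl group should donate weakly and should leave the double bond marginally less electrophilic. The ester one carbon away from the nitrogen should withdraw electron density inductively and should pull that orbital down. The forecaster concluded that the ester-bearing member would have the lower barrier, but that the margin would be too slight to tell the two apart.

What follows is electronic energy at ωB97M-V/def2-TZVP on geometries from B3LYP-D3(BJ)/def2-SVP in the gas phase wherever nothing else is named, with each barrier counted from the separated molecules. The blind forecast that the two barriers would come out about the same does not hold: the barrier in electronic energy above the separated molecules at ωB97M-V/def2-TZVP//B3LYP-D3(BJ)/def2-SVP in the gas phase for the (methoxycarbonyl)methyl member, 4.5 kcal/mol, is lower than that for the isopropyl member, 8.1 kcal/mol. As to the margin, the blind forecast of 0.5 kcal/mol for the gap between the two barriers in electronic energy above the separated molecules at ωB97M-V/def2-TZVP//B3LYP-D3(BJ)/def2-SVP in the gas phase came out 3.1 kcal/mol too small. The barrier in electronic energy above the separated molecules at ωB97M-V/def2-TZVP//B3LYP-D3(BJ)/def2-SVP in the gas phase of the (methoxycarbonyl)methyl member lies 3.6 kcal/mol below that of the isopropyl member.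

Each member's transition state can now be read bond by bond, through the two forming bonds, C6-C8 and N7-C4, and the charges on the four carbon and nitrogen atoms that carry them. The charges are IAO charges and the bond orders are of Wiberg's kind, in the IAO basis, at B3LYP-D3(BJ)/def2-SVP. The two members are about the same in the mean share of their change in bond order that the two forming bonds have made, the charge on C6, the charge on N7, the charge on C8, the charge on C4 and the synchronicity, all at the transition state. The transition state is early in both members. Where the step ends, the reaction energy in electronic energy between the separate, relaxed molecules of the two sides at ωB97M-V/def2-TZVP//B3LYP-D3(BJ)/def2-SVP in the gas phase for the isopropyl member, -40.3 kcal/mol, and that for the (methoxycarbonyl)methyl member, -40.3 kcal/mol, are about the same. A second pair of barriers comes from the geometry optimisations themselves, where the barrier in electronic energy above the separated molecules at B3LYP-D3(BJ)/def2-SVP in the gas phase for the isopropyl member, 4.5 kcal/mol, is higher than that for the (methoxycarbonyl)methyl member, 0.5 kcal/mol.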